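Student: Given `[CH:2]#[N+:4][O-:5].N#CC[N:7]=[CH2:8]>>N#CC[N:7]1[CH:2]=[N:4][O:5][CH2:8]1`, how does this step run, and which new bond forms first?

Tutor: Begin with the frontier orbitals of the two molecules, and name them now: partner A is `[CH:2]#[N+:4][O-:5]`, which bears C2, N4 and O5, and partner B is `[CH2:8]=[N:7]CC#N`, which bears N7 and C8. Partner A has the HOMO of partner A at -7.5 eV at B3LYP-D3(BJ)/def2-SVP and the LUMO of partner A at 0.3 eV at B3LYP-D3(BJ)/def2-SVP. Partner B has the HOMO of partner B at -7.8 eV at B3LYP-D3(BJ)/def2-SVP and the LUMO of partner B at -1.2 eV at B3LYP-D3(BJ)/def2-SVP. Which filled orbital and empty orbital lie closest across the pair? The gap from the HOMO of partner A to the LUMO of partner B at B3LYP-D3(BJ)/def2-SVP, 6.3 eV, is smaller than the gap from the HOMO of partner B to the LUMO of partner A at B3LYP-D3(BJ)/def2-SVP, 8.1 eV.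

As drawn, from left to right, this step is a 1,3-dipolar cycloaddition of a nitrile oxide to an imine.

Now read the drawing. C2 carries one hydrogen and is triple-bonded to N4, and N4 bears O5, with a formal positive charge on N4 and a formal negative charge on O5. In the other molecule, N7 is double-bonded to the methylene end C8, and its remaining substituent is a methylene group that bears the cyano group. Two bonds form, C2-N7 and O5-C8, so a ring of five atoms closes: C2, N4, O5, C8 and N7. N7-C8 drops to a single bond, and C2-N4 drops from a triple to a double bond.

For what comes next, bond orders are Wiberg bond orders in the IAO basis and charges are IAO charges, at B3LYP-D3(BJ)/def2-SVP. How long are the new bonds at the saddle point, and how far has each come? The optimised structure has lengths of 2.04 Å for C2-N7 and 2.35 Å for O5-C8 at the transition state. The bond order of C2-N7 at the transition state, 0.34, is larger than that of O5-C8, 0.21. The drawn multiple bonds there carry a bond order of 2.15 for C2-N4 at the transition state and a bond order of 1.72 for N7-C8. In terms of progress, C2-N7 has made 31% of its change in bond order, and O5-C8 has made 21% of its change in bond order. As for your question on the sequence, along the path C2-N7 changes before O5-C8. The path has a single stage, with a synchronicity of 0.81 at the transition state. Where does this point lie between the two ends? The transition state is early.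

Which partner gives electrons on the way there? Partner B has given up 0.04 e of charge at the transition state, and partner A has taken up 0.04 e of charge at the transition state.

What does it cost to bend each partner into shape? Energies are given in electronic energy at ωB97M-V/def2-TZVP//B3LYP-D3(BJ)/def2-SVP in the gas phase, unless something else is named, and a barrier is counted from the separated molecules. For the bending itself, the electronic distortion energy of partner B at B3LYP-D3(BJ)/def2-SVP in the gas phase, 2.7 kcal/mol, is smaller than that of partner A, 19.9 kcal/mol. Adding the attraction between the bent partners, the 19.9 kcal/mol of electronic energy to distort partner A, the 2.7 kcal/mol of electronic energy to distort partner B and the electronic interaction energy of -14.2 kcal/mol between them add up to the barrier of 8.4 kcal/mol in electronic energy above the separated molecules at B3LYP-D3(BJ)/def2-SVP in the gas phase.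

How high is the climb, then, and where does the step end? The calculation gives a barrier of 12.2 kcal/mol in electronic energy above the separated molecules at ωB97M-V/def2-TZVP//B3LYP-D3(BJ)/def2-SVP in the gas phase. The far end of the step comes with a -44.1 kcal/mol reaction energy in electronic energy between the separate, relaxed molecules of the two sides at ωB97M-V/def2-TZVP//B3LYP-D3(BJ)/def2-SVP in the gas phase.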